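The question is what changes in the step `[CH3:9][OH:5].CC/[CH:6]=[N:7]/C>>[CH2:9]=[O:5].CC[CH2:6][NH:7]C`, and where this step stands in its class. On the left, C9 of methanol, `[CH3:9][OH:5]`, carries three hydrogens, H9 among them, and the oxygen O5, which carries H5. The imine `CC/[CH:6]=[N:7]/C` has an ethyl group and a hydrogen on C6, a methyl group on N7, and a double bond between C6 and N7. As drawn, from left to right, this step is an uncatalysed transfer of two hydrogens from an alcohol to an imine. On the right stand formaldehyde, `[CH2:9]=[O:5]`, and the amine `CC[CH2:6][NH:7]C`, which bears a propyl group, a methyl group and the former H5 on N7. H9 leaves C9 and passes to C6: H9-C9 breaks and H9-C6 forms. H5 leaves O5 and passes to N7: O5-H5 breaks and H5-N7 forms. C9-O5 rises to a double bond, and C6-N7 drops to a single bond. By reaction energy is meant the difference between the separate, relaxed molecules of the two sides; electronic energies in the gas phase are used throughout; the two levels differ in how the energy is computed, not in the structures: the geometries are those of B3LYP-D3(BJ)/def2-SVP. This step's reaction energy reads 0.3 kcal/mol at B3LYP-D3(BJ)/def2-SVP and 2.7 kcal/mol at B3LYP-D3(BJ)/def2-TZVP, a shift of +2.4 kcal/mol. Within the class, over 168 counted steps, the median shift is +2.1 kcal/mol, with eight of ten between +1.2 kcal/mol and +3.2 kcal/mol; among those counted, this step lies inside that span. Given a further step of the class, the estimate of the reaction energy at B3LYP-D3(BJ)/def2-TZVP is the value at B3LYP-D3(BJ)/def2-SVP plus 2.1 kcal/mol, give or take 1.1 kcal/mol (how far that span reaches from its median); the margin is on the shift between the two levels alone, not on how accurate either level is. Worked on this step, 0.3 kcal/mol plus 2.1 kcal/mol makes 2.4 kcal/mol; the value computed at B3LYP-D3(BJ)/def2-TZVP is 2.7 kcal/mol, a gap of 0.3 kcal/mol, inside the margin.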